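`COC(=O)[N:7]=[N+:6]=[N-:4].FC(F)(F)OC[C:3]#[CH:1]>>COC(=O)[n:7]1[n:6][n:4][cH:1][c:3]1COC(F)(F)F`

`COC(=O)[N:7]=[N+:6]=[N-:4].FC(F)(F)C[C:3]#[CH:1]>>COC(=O)[n:7]1[n:6][n:4][cH:1][c:3]1CC(F)(F)F`

The two reactions shown share their class: either one, taken from left to right as drawn, is a 1,3-dipolar cycloaddition of an azide to an alkyne.

Same in both reactions: the azide on the left-hand side, a chain of N7, N6 and N4 with a methyl ester group on N7, and an alkyne whose carbons are C3 and C1, with hydrogen on C1. Each left-hand side is two separate molecules, and each right-hand side is one. In the trifluoromethoxy member, the alkyne has a methylene on C3, and that methylene bears the trifluoromethoxy group. In the trifluoromethyl member, the methylene on C3 bears the trifluoromethyl group directly.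

Now the right-hand side, for both. It holds a five-membered ring made of N7, N6, N4, C1 and C3. Two bonds are new: N7-C3 and N4-C1. None breaks. The triple bond C3-C1 of the left-hand side is gone, and a ring bond joins those two atoms on the right. The atom N7 with its ester group and the atom C3 with its methylene are now ring neighbours.

The one changed group is the one on the methylene: trifluoromethoxy in one member, trifluoromethyl in the other. On both sides of each reaction it stands on no atom whose bonds change and next to none. The methylene is what stands next to C3, and the group is one atom further off.

Neither kind of energy has structures of its own: structures and harmonic frequencies are those of B3LYP-D3(BJ)/def2-SVP; neither the level nor the medium changes: each number is a reaction energy at B3LYP-D3(BJ)/def2-SVP in the gas phase; one definition serves both members: right-hand side less left-hand side, taken between the separate, relaxed molecules of the two sides; reaction energies are ranked with their signs, the more negative being the lower, and not ranked at 1.0 kcal/mol or less apart; free energy is meant at 298.15 K, with each molecule as an ideal gas at 1 atm; two molecules end as one in both reactions: translation and rotation are given up for vibration, a loss of entropy that the free energy counts and the electronic energy does not.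

The trifluoromethoxy member's reaction energy in electronic energy amounts to -69.6 kcal/mol, the trifluoromethyl member's to -68.7 kcal/mol: too close to call, the difference being 0.9 kcal/mol.

The reaction energies in free energy are -51.7 kcal/mol (the trifluoromethoxy member) and -50.5 kcal/mol (the trifluoromethyl member), so that the trifluoromethoxy member lies 1.2 kcal/mol lower.

Subtracting the trifluoromethoxy member's reaction energy from the trifluoromethyl member's gives the energy of a formal exchange: the trifluoromethyl member's reaction forwards, the trifluoromethoxy member's backwards.

On going from electronic energy to free energy the reaction energy of the trifluoromethoxy member shifts by +17.9 kcal/mol, the one of the trifluoromethyl member by +18.2 kcal/mol; with its sign, the difference is +0.9 kcal/mol before and +1.2 kcal/mol after the change, 0.3 kcal/mol apart.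

From 327 reactions of this class 420 pairs were formed and counted: the median shift of a reaction energy is 18.2 kcal/mol in size, the median change of a difference 0.4 kcal/mol; eight in ten differences change by 0.8 kcal/mol or less; 264 pairs can be ranked in electronic energy, and in free energy the ranking is unchanged in 225, reversed in none and lost, as too close, in 39; this pair was itself counted.

Given a further pair from this class, the difference in electronic energy serves as the estimate in free energy, to within 0.8 kcal/mol eight times out of ten; in 225 of the 264 ranked pairs the lower member stays the same; one reaction energy alone shifts by 18.2 kcal/mol in the median, at least double the 0.4 kcal/mol of a difference; the accuracy of the harmonic treatment is not what these counts test.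

This pair's own difference changes by 0.3 kcal/mol between the two settings, within the rule's 0.8 kcal/mol; in electronic energy no lower member can be named, while in free energy the trifluoromethoxy member lies lower.

How often such an estimate holds was counted on some computed cases of the class; for further cases it may hold less often.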